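A careful reader asks which atoms carry the change, and the drawing of the step answers: in `C[S@+:4]([CH2-:2])[CH2:8][CH:9](c1ccco1)c1ccco1>>C[S:4][CH3:2].c1coc([C:9](c2ccco2)=[CH2:8])c1` the reacting atoms H9, C2, S4, C8 and C9 form, at the saddle point, a ring of five atoms. Each link the step has to change needs checking. C2 is a methylene carbon with a formal negative charge, bonded to S4, which holds the formal positive charge, a methyl group and C8. C8 is a methylene carbon bonded to C9, and C9 holds H9 and two furan rings. What must change on the way to the products? H9 has to end on C2: H9-C2 forms and H9-C9 breaks. C8-S4 breaks too, and S4 leaves with C2 and its methyl group in `CSC`. C9-C8 rises to a double bond, and `C=C(c1ccco1)c1ccco1` remains, carrying both furan rings. As drawn, from left to right, this step is an alpha',beta elimination of a free sulfonium ylide over five centres, the ylide carbon taking the beta hydrogen, giving an alkene and a sulfide.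

None of this gives a height. A sceptic also wants to know where the structures behind any energy came from. The saddle point and the minima on both sides were optimised at B3LYP-D3(BJ)/def2-SVP in the gas phase, and every other level here is a single point on those geometries. Two things stay open. How high is the barrier at each level, and how far does its number differ from one level to the next? And what energy separates the two sides of the reaction at each level? Barriers are counted from the reactant at its lowest located minimum; unless something else is named they are given in electronic energy, in the gas phase, at B3LYP-D3(BJ)/def2-SVP.

Ahead of any barrier comes a narrower question: what does each change of level do to it? Set against B3LYP-D3(BJ)/def2-SVP, B3LYP/6-31G(d)//B3LYP-D3(BJ)/def2-SVP moves the barrier, counted from the reactant at its lowest located minimum, by 0.8 kcal/mol, which counts as about the same, both in electronic energy in the gas phase. What of a second functional on the other basis set? Set against B3LYP-D3(BJ)/def2-SVP, M06-2X/6-311+G(d,p)//B3LYP-D3(BJ)/def2-SVP raises the barrier, counted from the reactant at its lowest located minimum, by 2.8 kcal/mol, both in electronic energy in the gas phase. And that second functional on the basis set of the previous comparison? Set against B3LYP-D3(BJ)/def2-SVP, M06-2X/6-31G(d)//B3LYP-D3(BJ)/def2-SVP raises the barrier, counted from the reactant at its lowest located minimum, by 2.4 kcal/mol, both in electronic energy in the gas phase. One level remains, a third functional on the basis set of the second comparison. Set against B3LYP-D3(BJ)/def2-SVP, ωB97X-D/6-311+G(d,p)//B3LYP-D3(BJ)/def2-SVP raises the barrier, counted from the reactant at its lowest located minimum, by 3.1 kcal/mol, both in electronic energy in the gas phase.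

These shifts are differences, and a sceptic asks for the values behind them. How high does the saddle point stand above the reactant at each level? Keeping the structures of the saddle point and of the minima on both sides as B3LYP-D3(BJ)/def2-SVP gave them, the barrier in electronic energy above the reactant at its lowest located minimum in the gas phase is 4.0 kcal/mol at B3LYP-D3(BJ)/def2-SVP, 4.8 kcal/mol at B3LYP/6-31G(d), 6.8 kcal/mol at M06-2X/6-311+G(d,p), 6.4 kcal/mol at M06-2X/6-31G(d) and 7.1 kcal/mol at ωB97X-D/6-311+G(d,p).

Now the other open question, the energy between `[CH2-][S@@+](C)CC(c1ccco1)c1ccco1` and its two products. Which number belongs to each level, taken in the same order? The step carries a -40.3 kcal/mol reaction energy at B3LYP-D3(BJ)/def2-SVP in the gas phase, in electronic energy, between the separate, relaxed molecules of the two sides. Next stands a -51.8 kcal/mol reaction energy at B3LYP/6-31G(d)//B3LYP-D3(BJ)/def2-SVP in the gas phase, in electronic energy, between the separate, relaxed molecules of the two sides. Then come a -40.8 kcal/mol reaction energy at M06-2X/6-311+G(d,p)//B3LYP-D3(BJ)/def2-SVP in the gas phase, in electronic energy, between the separate, relaxed molecules of the two sides and a -43.5 kcal/mol reaction energy at M06-2X/6-31G(d)//B3LYP-D3(BJ)/def2-SVP in the gas phase, in electronic energy, between the separate, relaxed molecules of the two sides. The list closes with a -40.2 kcal/mol reaction energy at ωB97X-D/6-311+G(d,p)//B3LYP-D3(BJ)/def2-SVP in the gas phase, in electronic energy, between the separate, relaxed molecules of the two sides.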